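How would you estimate the barrier and the transition state of this step from the structures alone?

Let us start with a forecaster who tried exactly that. The forecaster could see the structures, the bonds that change, the level and the medium, and it could see no number of the calculation. Here is the step as drawn: `C1CC([S@:9]([S:1][CH3:3])=[O:4])C1>>[CH2:3]=[S:1].C1CC([S:9][OH:4])C1`. As drawn, from left to right, this step is a syn elimination of a thiosulfinate over five centres, giving a thiocarbonyl compound and a sulfenic acid. On the left, S9 carries the cyclobutyl ring, O4 and S1, and S1 carries C3, the methyl carbon that bears H3. On the right stand the thiocarbonyl compound `[CH2:3]=[S:1]` and the sulfenic acid `[OH:4][S:9]C1CCC1`. Drawn this way, H3-C3 and S1-S9 break and H3-O4 forms, while C3-S1 rises to a double bond and S9-O4 drops to a single bond.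

The forecaster pictured O4 reaching back to take H3 from C3 through a ring of five atoms. The forecaster reasoned that the weak S1-S9 bond should cleave easily next to the sulfinyl oxygen. It reasoned that the sulfur beside C3 should acidify the hydrogens there. Both points should lower the barrier. The forecaster argued that freezing the rotations needed to bring O4 over the methyl group would be a cost. It judged that a ring holding two sulfur atoms with long bonds and narrow angles would be a second cost. The forecaster concluded that these opposing points would settle on one estimate for the barrier. The forecaster expected the transfer of H3 to stand in mid-course at the transition state. It expected H3-C3 to be stretched and H3-O4 to have a similar length. It concluded that the transition state would be central.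

Now we can turn to the calculation, and to the energies. Unless something else is named, barriers are counted from the reactant at its lowest located minimum and given in free energy (harmonic, 1 M), in the gas phase, at ωB97M-V/def2-TZVP//B3LYP-D3(BJ)/def2-SVP. Between the two sides of the drawn step lies a reaction energy that comes to 14.3 kcal/mol between the separate, relaxed molecules of the two sides, in free energy (harmonic, 1 M) at ωB97M-V/def2-TZVP//B3LYP-D3(BJ)/def2-SVP in the gas phase. For the climb itself, the barrier in free energy (harmonic, 1 M) above the reactant at its lowest located minimum in the gas phase, always with the saddle point and the minima on both sides as optimised at B3LYP-D3(BJ)/def2-SVP, comes to 14.9 kcal/mol at B3LYP-D3(BJ)/def2-SVP, 19.5 kcal/mol at B3LYP/6-31G(d), 23.0 kcal/mol at M06-2X/def2-TZVP, 15.4 kcal/mol at PBE0-D3(BJ)/def2-SVP and 25.2 kcal/mol at ωB97M-V/def2-TZVP. The blind forecast of 28.0 kcal/mol for the barrier in free energy (harmonic, 1 M) above the reactant at its lowest located minimum at ωB97M-V/def2-TZVP//B3LYP-D3(BJ)/def2-SVP in the gas phase came out 2.8 kcal/mol too high.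

Next come the distances, and we can take the carbon side of the hydrogen's journey to begin with. The path starts from an H3-C3 distance of 1.11 Å at the reactant end of the path. The saddle point then shows an H3-C3 distance of 1.43 Å at the transition state; the forecast of 1.35 Å for H3-C3 came out 0.08 Å too short, which counts as a hit.

On the oxygen side, the path ends at an H3-O4 distance of 0.99 Å at the product end of the path. The saddle point itself holds an H3-O4 distance of 1.18 Å at the transition state. The forecast of 1.33 Å for H3-O4 came out 0.15 Å too long.

For the sulfur-sulfur bond, the calculation has an S1-S9 distance of 2.24 Å at the reactant end of the path and then an S1-S9 distance of 2.58 Å at the transition state.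

Now let us ask how far each bond has come. The charges are IAO charges and the bond orders are of Wiberg's kind, in the IAO basis, at B3LYP-D3(BJ)/def2-SVP. The saddle point carries a bond order of 0.50 for H3-O4 at the transition state, a bond order of 0.39 for H3-C3 and a bond order of 0.42 for S1-S9. The bond order of H3-C3 at the transition state, 0.39, and that of S1-S9, 0.42, are about the same. Beside them stand a bond order of 1.42 for C3-S1 at the transition state and a bond order of 1.07 for S9-O4.

The charges on the sulfinyl pair are worth a look as well. On S9 the calculation has 0.93 e on S9 at the reactant end of the path and then 0.66 e on S9 at the transition state. Its oxygen partner has -0.80 e on O4 at the reactant end of the path and then -0.65 e on O4 at the transition state.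

Finally, we can measure progress along the path. H3-O4 stands at 61% of its change in bond order, and H3-C3 stands at 62% of its change in bond order. S1-S9 stands at 55% of its change in bond order. On average the three forming and breaking bonds stand at 59% of their change in bond order. H3-C3 and H3-O4 are about equally far along at the transition state. Along the path H3-C3 and H3-O4 change together. The path has a single stage. The blind forecast that the transition state would be central holds: the transition state is central.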